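The step is drawn as `c12c(c(Cc3c(CC)c(n[c:1]([O-:2])c3N(C)C)C)cn1C)cccc2.[CH3:3][Cl:6]>>c1c2n(cc(c2ccc1)Cc1c([c:1]([O:2][CH3:3])nc(c1CC)C)N(C)C)C.[Cl-:6]`. The substrate is built on a six-membered ring holding one nitrogen. O2 carries the formal negative charge and is bonded to C1, a ring carbon. The neighbours of C1 are the ring nitrogen and the ring carbon bearing the dimethylamino group. Ethyl, methyl and indolylmethyl groups occupy the remaining ring carbons. In the chloromethane, C3 bears three hydrogens and Cl6. The change drawn is a substitution of halide by an aryloxide. As drawn, O2-C3 forms and C3-Cl6 breaks, and Cl6 appears as chloride among the products. The methyl carbon C3 is the one atom that exchanges one bonding partner for another. O2 keeps C1 as a neighbour in the product and has C3 as a second one. C1-O2 is drawn as a single bond on both sides.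

What distances do the two reacting bonds have? The chloromethane carries C3-Cl6 of length 1.81 Å in the path's first minimum. The two bonds then measure 2.00 Å for O2-C3 and 2.26 Å for C3-Cl6 in the transition structure. The product has O2-C3 of length 1.45 Å at the path's product end. Throughout, GFN2-xTB provided both the charges and the Wiberg bond orders. What are the bond orders of O2-C3 and C3-Cl6? The calculation yields O2-C3 with a bond order of 0.39 at the transition state, beside C3-Cl6 with a bond order of 0.48. And what of C1-O2? The computed structure has C1-O2 with a bond order of 1.34. Which partner supplies electrons? The substrate has given up charge at the transition state, and the chloromethane has taken up charge at the transition state. How high is the barrier for this step? Behind the energies and structures stands OrbMol v2, which is a neural network potential. Counting starts at the complex of both partners, with gas-phase electronic energy, save where noted. The calculation gives this step a 14.9 kcal/mol barrier. A single initial conformer stands behind the barrier. The potential stands in for ωB97M-V/def2-TZVPD.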